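The forecaster had the two drawn structures, the list of bonds that change, and the method. It had no geometry and no energy. The reactant is `O=CCC#CCO`, with labels `C(#C[CH2:9][OH:1])C[CH:8]=[O:5]`. It carries a hydroxymethyl group on one side of the alkyne and, beyond a methylene group on the other side, an aldehyde. The product `[O:1]=[CH:9]C#CC[CH2:8][OH:5]` has the two functions swapped: the aldehyde now stands directly on the alkyne, and the alcohol is at the other side of the chain. Read off the drawings, C9-H9 breaks and C8-H9 forms, while O1-H1 breaks and O5-H1 forms. O1-C9 rises to a double bond and C8-O5 drops to a single bond. The six reacting atoms form a ring at the transition state.

The forecaster reasoned that H9 would move as something like a hydride to the aldehyde carbon, and that H1 would go as a proton to the carbonyl oxygen. It argued that the alkyne should resist bending, and that bringing the two carbon ends close enough would be costly. It expected this cost and the price of breaking a carbon-hydrogen bond with neither metal nor base to raise the barrier above that of simple proton transfers. The forecaster thought the hydroxyl group would help, because growing oxide character on O1 should ease the departure of H9. The forecaster judged the two sides to be close in energy, since each would hold one alcohol and one aldehyde. From that balance it expected a central transition state. It expected the carbon-bound hydrogen to be shared roughly evenly, and it guessed that the proton would be somewhat further along because transfer between oxygens should be easier. Those thoughts gave its guesses for the stretched C9-H9 and O1-H1 bonds.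

Now the geometry. In the reactant the calculation gives a C9-H9 distance of 1.09 Å in the reactant as the data set optimised it and an O1-H1 distance of 0.96 Å. The saddle point shows lengths of 1.35 Å for C8-H9 and 1.46 Å for O5-H1 and 1.44 Å for C9-H9 and 1.05 Å for O1-H1 at the transition state. For the product the calculation gives a C8-H9 distance of 1.10 Å in the product as the data set optimised it and an O5-H1 distance of 0.96 Å.

How far has each bond come? A word on definitions: the bond orders are of Wiberg's kind, in the IAO basis and the charges are IAO charges, at B3LYP-D3(BJ)/def2-SVP on the data set's geometries. For the two bonds to carbon, C9-H9 has made 56% of its change in bond order at the transition state, and C8-H9 has made 54% of its change in bond order. For the two bonds to oxygen, O1-H1 has made 27% of its change in bond order, and O5-H1 has made 27% of its change in bond order. On the two bonds that break: at the transition state, O1-H1 is less advanced than C9-H9. The same pair in bond orders: the bond order of O1-H1 at the transition state, 0.63, is larger than that of C9-H9, 0.41. The forecaster's guess that the proton would be further along than the carbon-bound hydrogen does not hold. Over the whole set, on average the four forming and breaking bonds stand at 41% of their change in bond order at the transition state, and the calculation gives a synchronicity of 0.77 at the transition state. The charges tell what H9 looks like: the calculation gives a charge of 0.16 e on H9 in the reactant as the data set optimised it and a charge of 0.06 e on H9 at the transition state.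

That leaves the energies. Here energies are given in electronic energy at ωB97X-D3/def2-TZVP in the gas phase, unless something else is named, and a barrier is counted from the reactant as the data set optimised it. The energies at ωB97X-D3/def2-TZVP are those of the data set of Grambow, Pattanaik and Green; the set checked that the motion of the imaginary mode fits the bonds that change and reports no path followed down from the saddle point; bond orders, charges and any energy named at B3LYP-D3(BJ)/def2-SVP are ours, on the data set's geometries. The calculation gives a barrier of 78.6 kcal/mol in electronic energy at ωB97X-D3/def2-TZVP in the gas phase (above the reactant as the data set optimised it). Between the two sides it gives a reaction energy of -1.2 kcal/mol in electronic energy at ωB97X-D3/def2-TZVP in the gas phase (between the two sides as the data set optimised them). The way back has a reverse barrier of 79.8 kcal/mol in electronic energy at ωB97X-D3/def2-TZVP in the gas phase (above the product as the data set optimised it).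

The verdicts, item by item. On the position of the saddle point: the blind forecast that the transition state would be central holds: the transition state is central. On the carbon-hydrogen bond that breaks: the blind forecast of 1.35 Å for C9-H9 at the transition state came out 0.09 Å too short, which counts as a hit. On the hydroxyl bond: the forecast of 1.20 Å for O1-H1 came out 0.15 Å too long, which counts as a hit. On the height of the climb: the blind forecast of 42.0 kcal/mol for the barrier in electronic energy at ωB97X-D3/def2-TZVP in the gas phase (above the reactant as the data set optimised it) came out 36.6 kcal/mol too low.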